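Study note to self, on this one step: `C[Se@:3](=[O:7])[C:1](C)(CC(F)F)[CH3:2]>>C[Se:3][OH:7].C[C:1](CC(F)F)=[CH2:2]`.

On seeing these structures the forecaster thought that the carbon-selenium bond would be long and weak. It reasoned that the oxygen on selenium would be strongly basic and ready to take a hydrogen. The forecaster judged that the step should be facile for those two reasons.

Now what the drawing itself offers. Se3 carries a methyl group and O7, and it is bonded to C1. C1 holds four carbon or selenium neighbours: Se3, a methyl group, a chain ending in the difluoromethyl group, and C2. C2 is a methyl carbon, and H2 is one of its hydrogens. So the atoms link up as a chain in the drawing: O7 on Se3, Se3 on C1, C1 on C2, C2 on H2. The two ends of that chain join when H2-O7 forms. H2-C2 breaks and C1-Se3 breaks in the same step, C2-C1 rises to a double bond, and Se3-O7 drops to a single bond. The right side holds `C[Se]O` and the alkene `C=C(C)CC(F)F`.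

The step drawn here, read from left to right, is a selenoxide syn elimination.

Back to the forecast. The forecaster reasoned that a tertiary carbon such as C1 should let go of selenium especially readily. The forecaster argued that the alkene taking shape at C1 would help that cleavage. The forecaster expected no help from the methyl group giving up H2. The forecaster judged the difluoromethyl group too remote from C1 to change the barrier much. It reasoned its way from those points to a figure for the barrier.

For the geometry, the forecaster expected C1-Se3 to be stretched at the transition state but still unbroken because C1 is tertiary. The forecaster reasoned that H2 should stand roughly midway between C2 and O7. It assumed that H2-O7 would still be longer than the finished bond. The forecaster concluded that such a transition state would be central.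

Now the calculation, energies to begin with. What follows is enthalpy at ωB97M-V/def2-TZVP on geometries from B3LYP-D3(BJ)/def2-SVP in the gas phase, with each barrier counted from the reactant at its lowest located minimum, wherever nothing else is named. For the step as drawn the calculation has a reaction energy of -0.1 kcal/mol between the separate, relaxed molecules of the two sides, in enthalpy at ωB97M-V/def2-TZVP//B3LYP-D3(BJ)/def2-SVP in the gas phase. On the way across, the step has to pass a barrier of 21.5 kcal/mol above the reactant at its lowest located minimum, in enthalpy at ωB97M-V/def2-TZVP//B3LYP-D3(BJ)/def2-SVP in the gas phase. The blind forecast of 16.0 kcal/mol for the barrier in enthalpy above the reactant at its lowest located minimum at ωB97M-V/def2-TZVP//B3LYP-D3(BJ)/def2-SVP in the gas phase turned out 5.5 kcal/mol too low.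

Geometry is the next question, and the carbon-selenium bond is the one to open with. The path goes from C1-Se3 measuring 2.05 Å at the reactant end of the path to C1-Se3 measuring 2.56 Å at the transition state. The forecast of 2.45 Å for C1-Se3 turned out 0.11 Å too short, which counts as a hit.

What does the hydrogen do meanwhile? Its old bond to carbon runs from H2-C2 measuring 1.10 Å at the reactant end of the path to H2-C2 measuring 1.29 Å at the transition state. On the oxygen side the optimised structure has H2-O7 measuring 1.33 Å. The forecast of 1.30 Å for H2-O7 turned out 0.03 Å too short, which counts as a hit. The path ends with H2-O7 measuring 0.98 Å at the product end of the path. One angle is worth noting for the atoms that take part, namely an angle H2-C2-C1-Se3 of 3° at the transition state.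

Next, the electronic side of the same structures. Charges are IAO charges and bond orders are Wiberg bond orders in the IAO basis, at B3LYP-D3(BJ)/def2-SVP. Which charges are worth keeping? Those that can be compared atom by atom between the two points of the path. Selenium moves from a charge of 1.05 e on Se3 at the reactant end of the path to a charge of 0.67 e on Se3 at the transition state. The oxygen moves from a charge of -0.88 e on O7 at the reactant end of the path to a charge of -0.72 e on O7 at the transition state. The hydrogen in transit moves from a charge of 0.15 e on H2 at the reactant end of the path to a charge of 0.23 e on H2 at the transition state. The carbon that loses selenium moves from a charge of -0.07 e on C1 at the reactant end of the path to a charge of 0.05 e on C1 at the transition state.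

Then the bond orders, for the three bonds on the drawn list. The computed values are H2-C2 with a bond order of 0.54, H2-O7 with a bond order of 0.36 and C1-Se3 with a bond order of 0.41. The alkene bond comes in with C2-C1 with a bond order of 1.30.

What is the overall shape of the path? The path has a single stage, and along the path H2-C2 and H2-O7 change together.

How far have the bonds come at the saddle? H2-C2 has covered 45% of the way to its product bond order at the transition state, and H2-O7 has covered 43% of the way to its product bond order. C1-Se3 has covered 48% of the way to its product bond order. The three forming and breaking bonds have made 46% of their change in bond order on average. The blind forecast that the transition state would be central holds: the transition state is central.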